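Every bond survives the step, and each molecule is drawn alike before and after it, with the same rings, the same substituents and the same connections. In each the step is the passage of two joined aromatic rings through one plane. Each molecule below holds a fluorinated benzene ring on a ring nitrogen of a fused core, and that bond serves as the axis. Both energies and geometries were taken from OrbMol v2 (a neural network potential). The atoms beside the axis are the ones to read first in each drawing.

The first drawing is `c12c(=O)n([c:3]([n:2]([c:8]2[cH:6]c(c(c1)F)N1CCCC1)-[c:7]1[c:4](F)cc(F)c[cH:1]1)=O)O`, case A. Its axis, N2-C7, links a fused dione core to a benzene ring carrying fluorine substituents. The other ring nitrogen of the core holds a hydroxyl group, and the outer benzene ring of the core holds a fluorine and a pyrrolidine ring. Next to the axis of case A, C4 bears a fluorine, C1 bears a hydrogen, C8 belongs to a fused ring and C3 bears a carbonyl oxygen. In the flat form of case A C8 lines up with C1, and C3 with C4.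

The second drawing is `n1([c:15]([n:16](-[c:10]2[cH:11]cc(F)c[c:14]2F)[c:12]2c(cc(F)c(N3C[C@H](CC3)N)[c:13]2Cl)c1=O)=O)N`, case B. Here N16-C10 is the axis, again between a fused dione core and a fluorinated benzene ring. An amino group sits on the other ring nitrogen, and the outer ring of the core holds a fluorine, a chlorine on C13, and a pyrrolidine ring with its own amino group. Of the four atoms beside the axis of case B, C12 belongs to a fused ring, C15 bears a carbonyl oxygen, C14 bears a fluorine and C11 bears a hydrogen. Going through the plane brings C12 of case B past C11 and C15 past C14.

The third drawing is `n1c[n:21][c:24]2c(c1-c1c(C)cccc1)[nH][c:18]([n:23]2-[c:19]1[cH:17]cc(c[c:22]1F)F)=O`, case C. Its axis, N23-C19, starts from a five-membered ring that holds a carbonyl group and is fused to a six-membered ring containing N21 and a further nitrogen. That six-membered ring carries a methylphenyl group. Next to the axis of case C, C22 bears a fluorine, C17 bears a hydrogen, C24 belongs to a fused ring and C18 bears a carbonyl oxygen. Going through the plane brings C24 of case C past C17 and C18 past C22.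

How do the barriers of these molecules rank?

Barriers count from the starting minimum, in gas-phase electronic energy. The rotation about N2-C7 meets a barrier of 24.4 kcal/mol for case A. One starting conformer of each molecule was followed. At the start the twist about N2-C7 of case A is about 80°, at the saddle point 10°, at the end about 85°. Where C8 of case A passes C1, the nearest approach is H6···H1 at 2.25 Å. The end minus the start of case A is 0.1 kcal/mol, too little to call one the lower.

The rotation about N16-C10 takes a climb of 18.9 kcal/mol to the saddle point for case B. The twist of one ring against the other of case B moves from about 65° through 15° in the transition state to about 65°. At the transition state, where C12 of case B meets C11, C13···H11 is down to 2.39 Å. The end of case B lies at 0.3 kcal/mol against the start, which counts as level.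

The rotation about N23-C19 has a 12.9 kcal/mol barrier for case C. At the start the angle between the two ring planes of case C is about 60°, at the saddle point 1°, at the end about 60°. Where C24 of case C passes C17, the nearest approach is N21···H17 at 2.02 Å. End minus start of case C is 0.0 kcal/mol, too little to call one the lower.

From the lowest barrier to the highest the order is case C, case B, case A. Case A and case B share a six-membered ring around the axis nitrogen, whereas in case C that nitrogen sits in a five-membered ring. These are different molecules, so a gap in barrier need not come from the axis alone. Their outer groups also part ways, with a hydroxyl group on the ring nitrogen of case A, an amino group in that position in case B, and a chlorine on C13 in case B alone. Each molecule has a single computed saddle point here, and others may exist. The twists, contacts and energies above all belong to those paths. The potential aims to copy ωB97M-V in def2-TZVPD.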